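Two bonds change in `[N:8](C)(C)C[C@H](CCSC(NC)=O)SC(=O)NC.N(C(=O)[CH2:7][Cl:6])C>>O=C(S[C@H](C[N+:8]([CH2:7]C(=O)NC)(C)C)CCSC(=O)NC)NC.[Cl-:6]`: N8-C7 forms and C7-Cl6 breaks. The drawing shows a displacement of halide from an alkyl halide by a tertiary amine. N8, the nitrogen of the substrate, carries two methyl groups and a methylene group. That methylene group is joined to a stereocentre bearing a sulfur atom, and this sulfur is attached to a carbonyl group with a methylamino group on it. The stereocentre also carries a two-carbon chain that terminates in a second sulfur group of the same kind. Neither sulfur group has a bond among those that change. In the other partner, C7 is a methylene carbon bearing Cl6 and an amide carbonyl group with a methyl group on its nitrogen. On the right of the arrow, N8 bears four carbon substituents and a formal positive charge, and Cl6 is a chloride ion.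

How long are the two changing bonds at each stage? The chloroacetamide has C7-Cl6 of length 1.80 Å at the path's reactant end. The optimised structure between the two sides has an N8-C7 length of 2.09 Å and C7-Cl6 at 2.31 Å at the saddle point. The cation on the right of the arrow shows N8-C7 measuring 1.51 Å at the product end of the path. In what follows, GFN2-xTB supplied charges and Wiberg bond orders. How much bond is present in each of the two at the transition state? Here the computation shows an N8-C7 bond order of 0.32 at the transition state, beside a C7-Cl6 bond order of 0.52. Which partner supplies charge? In this structure, the substrate has given up charge at the transition state, and the chloroacetamide has taken up charge at the saddle point.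

How high does this structure lie? A neural network potential named OrbMol v2 produced both energies and geometries. For that height, values are gas-phase electronic energy, measured from the two partners' complex, unless said otherwise. This step has a 24.2 kcal/mol barrier. The path began from a single starting conformer. The potential approximates ωB97M-V in def2-TZVPD.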